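Question: in the step `C[N-:2][N+:4]#[C:5]C(F)(F)F.O=C(C(F)(F)F)[CH:8]=[CH2:6]>>C[N:2]1[N:4]=[C:5](C(F)(F)F)[CH2:6][C@@H:8]1C(=O)C(F)(F)F`, the bonds C5-C6 and N2-C8 have to be made; how high is the barrier to making them, where does that barrier stand among the steps of its class, and what is to be allowed for on a next step of the class?

As drawn, from left to right, this step is a 1,3-dipolar cycloaddition of a nitrile imine to an alkene.

The two bonds that form join the ends of the two molecules: C5 of the nitrile imine `C[N-:2][N+:4]#[C:5]C(F)(F)F` bonds to C6 of the alkene `[CH2:6]=[CH:8]C(=O)C(F)(F)F`, and N2 bonds to C8. The nitrile imine is a chain of three reacting atoms, N2, N4 and C5. N2 carries a methyl group and the formal negative charge. N4 carries the formal positive charge and is tied to C5 by a triple bond as drawn. C5 carries a trifluoromethyl group. The alkene offers two reacting carbons: C6 is a bare methylene end, and C8 carries one hydrogen and a ketone carbonyl, whose carbon carries a second trifluoromethyl group. The drawn pairing places N2, and not C5, on the carbon that carries the ketone.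

Two further changes belong to the same step. C5-N4 goes from the triple bond of the drawing to a double bond. C6-C8 drops to a single bond. The ketone carbon and both trifluoromethyl groups take part in none of the bonds that change.

New in the uncharged product is a five-membered ring of N2, N4, C5, C6 and C8, in which C6 is a ring methylene and C8 a stereocentre bearing the ketone group and one hydrogen.

Both barriers are electronic energies in the gas phase, counted from the complex of the two partners, on geometries from B3LYP-D3(BJ)/def2-SVP. Counted from the separated molecules this step's barrier at B3LYP-D3(BJ)/def2-SVP is negative, -5.5 kcal/mol: the two first bind to a complex 8.3 kcal/mol below them, and the saddle point still lies below where they started; so the barriers here count from that complex. One caution: in a basis of this size each partner borrows the other's basis functions once the two are close, which lowers the complex and the transition state by a few kcal/mol against the separated molecules (basis-set superposition). At B3LYP-D3(BJ)/def2-SVP this step's barrier is 2.8 kcal/mol, at B3LYP-D3(BJ)/def2-TZVP 4.2 kcal/mol: a move by +1.4 kcal/mol. That move has a median of +0.7 kcal/mol in its class (285 steps computed alike) and runs from +0.1 kcal/mol to +1.5 kcal/mol in eight of ten: this step lies inside that span. For a next step of this class computed alike: add the class's median to the barrier at B3LYP-D3(BJ)/def2-SVP and allow for 0.8 kcal/mol: in eight of ten or more of these steps the sum lay that near the barrier at B3LYP-D3(BJ)/def2-TZVP. For this step too the sum came within the allowance: 3.5 kcal/mol, 0.7 kcal/mol from its barrier at B3LYP-D3(BJ)/def2-TZVP; with nothing added the two barriers lie 1.4 kcal/mol apart; this step is one of the 285 steps counted.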